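How high is the barrier for this reaction, and what changes on the way there: `Br[C:7]#[N+:3][O-:5].CC[C:1](C)=[CH2:2]>>CC[C@:1]1(C)[O:5][N:3]=[C:7](Br)[CH2:2]1`?

Let us begin with the atoms that react and what sits on them. One partner, `[O-:5][N+:3]#[C:7]Br`, is a short unbranched chain: a bromine on C7, a triple bond from C7 to N3, and a single bond from N3 to O5. N3 bears a formal positive charge and O5 a formal negative charge. C7 carries the bromine as its one substituent, and O5 is the end of the chain. The other partner, `[CH2:2]=[C:1](C)CC`, has its double bond between C1 and C2. C2 is a bare methylene end with two hydrogens. C1 carries a methyl group and an ethyl group and no hydrogen. So the two carbons of the double bond are unlike: one holds two carbon groups, the other holds none.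

The chain has two ends for bonding, C7 and O5, and the double bond has two carbons to receive them. Two pairings are conceivable: C7 with C2 and O5 with C1, or C7 with C1 and O5 with C2. The product, `CC[C@@:1]1(C)[CH2:2][C:7](Br)=[N:3][O:5]1`, shows the pairing that was taken: C7 is bonded to C2, and O5 is bonded to C1. Trace the atoms round and C1, O5, N3, C7 and C2 are linked in a ring. Inside that ring N3 and C7 are joined by a double bond, N3 and O5 by a single bond, and C2 is a methylene between C7 and C1. The bromine stays on C7, and the methyl and ethyl groups stay on C1. The formal charges of N3 and O5 are gone in the drawing. C1 now holds four different groups, namely methyl, ethyl, O5 and C2, so it is a stereocentre, and the product is drawn as one of its two mirror forms. At the saddle point the reacting atoms form a ring of five atoms.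

Energies are electronic, at B3LYP-D3(BJ)/def2-SVP; the barrier is counted from the complex of the two partners; each number in a solvent rests on single points at the gas-phase geometries and is set against the gas phase; 0.5 kcal/mol or less counts as about the same. The calculation gives this step a barrier of 10.6 kcal/mol in the gas phase. Acetonitrile raises the barrier by 0.7 kcal/mol in the conductor-like model and leaves it unchanged to the tenth of a kcal/mol in SMD: the second counts as about the same as in the gas phase. Toluene raises the barrier by 0.4 kcal/mol in the conductor-like model and leaves it unchanged to the tenth of a kcal/mol in SMD: both count as about the same as in the gas phase. In the conductor-like model the barrier comes out about the same in acetonitrile and in toluene: 0.3 kcal/mol apart. By charge is meant the IAO charge. The labelled atoms are C7 with its bromine, N3, O5, and the alkene carbons C1 and C2, and at them C7-C2 and O5-C1 form, C7-N3 drops to a double bond and C2-C1 drops to a single bond. At the transition state the labelled atoms bear 0.15 e less charge, signs aside, than at the reactant end of the path. Of every 100 steps computed alike whose labelled atoms bear over 0.10 e less charge, signs aside, at the transition state, acetonitrile in the conductor-like model lowers the barrier in 31, leaves it about the same in 36 and raises it in 33: this step is one of the 33 with the higher barrier; in SMD acetonitrile leaves this step's barrier about the same.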